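`CO[C:1]1=[C:8](C)[CH2:6][CH:4]=[CH:7][CH2:5]1`

The forecaster thought at once of the two hydrogen-bearing ring carbons across from each other, C5 and C6.

The step as drawn is `CO[C:1]1=[C:8](C)[CH2:6][CH:4]=[CH:7][CH2:5]1>>CO[c:1]1[c:8](C)[cH:6][cH:4][cH:7][cH:5]1.[H][H]`. As drawn, from left to right, this step is a loss of dihydrogen from a cyclohexa-1,4-diene to an arene.

What can be read off the drawing? The ring has six carbons. C1 bears the methoxy group, and C8, joined to C1 by a double bond, bears the methyl group. C4 and C7 are joined by the other drawn double bond. C5 is bonded to C1 and C7, and C6 is bonded to C8 and C4. Both are methylene carbons. The bonds C5-H5 and H6-C6 break, and the new bond H6-H5 forms, which gives a separate dihydrogen molecule. The product ring keeps both groups on the same carbons, and all six of its carbons are drawn aromatic.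

How should the step run, seen from the structures alone? The forecaster pictured both hydrogens departing in one closed move. It judged that no radical or ionic intermediate would be needed. The forecaster reasoned that each hydrogen must be pulled away from its carbon before the two can bind each other. It reasoned as well, mistakenly, that the ring must flatten during that same move, when such a diene ring is already nearly flat and has to fold into a boat to bring the hydrogens together. The forecaster expected those two costs, the pulling and the supposed flattening, to fix the height of the barrier.

What should the substituents do? The forecaster reasoned that the methoxy group next to C5 would make the two breaking bonds slightly unequal. It expected the methyl group next to C6 to be the weaker influence.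

Where should the transition state lie? The step should be mildly exothermic and should demand heavy stretching of both carbon-hydrogen bonds. The transition state should then be central.

Now the calculation, and the lengths come next. What do the two breaking bonds reach at the saddle point? The optimised structures show H6-C6 measuring 1.11 Å at the reactant end of the path and H6-C6 measuring 1.49 Å at the transition state. The forecast of 1.48 Å for H6-C6 came out 0.01 Å too short, which counts as a hit. Across the ring stand C5-H5 measuring 1.11 Å at the reactant end of the path and C5-H5 measuring 1.49 Å at the transition state. The forecast of 1.46 Å for C5-H5 came out 0.03 Å too short, which counts as a hit. Set side by side, H6-C6 at the transition state, 1.49 Å, and C5-H5, 1.49 Å, are about the same.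

And the bond that forms? Between the two hydrogens the calculation has H6-H5 measuring 1.05 Å at the transition state, and next comes H6-H5 measuring 0.76 Å at the product end of the path.

Which motion carries the molecule across the saddle point? The structure there has a single imaginary frequency of 1531i cm-1. H6-H5 makes up 50% of the stretching of the three forming and breaking bonds in the imaginary mode. H6-C6 makes up 25% of the stretching of the three forming and breaking bonds in the imaginary mode, and C5-H5 makes up 25% of the stretching of the three forming and breaking bonds in the imaginary mode.

How far has each bond come at that point, and where does the transition state stand on the path? The charges are IAO charges and the bond orders are of Wiberg's kind, in the IAO basis, at B3LYP-D3(BJ)/def2-SVP. The forming bond has a bond order of 0.41 for H6-H5 at the transition state, and the breaking bonds have a bond order of 0.47 for H6-C6 and a bond order of 0.47 for C5-H5. H6-H5 has covered 41% of the way to its product bond order. H6-C6 has covered 49% of the way to its product bond order, and C5-H5 has covered 49% of the way to its product bond order. On average the three forming and breaking bonds stand at 47% of their change in bond order, with a synchronicity of 0.94 at the transition state. The blind forecast that the transition state would be central holds: the transition state is central.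

Do the two carbon-hydrogen bonds keep pace with each other? H6-C6 and C5-H5 are about equally far along at the transition state, and the bond order of H6-C6 at the transition state, 0.47, and that of C5-H5, 0.47, are about the same. Along the path H6-C6 and C5-H5 change together, and along the path the bonds change in one stage.

What is happening in the ring meanwhile? Around C6 the saddle point has a bond order of 1.18 for C6-C8 at the transition state and a bond order of 1.18 for C6-C4. Around C5 it has a bond order of 1.15 for C1-C5 and a bond order of 1.18 for C5-C7. The two drawn double bonds stand at a bond order of 1.57 for C8-C1 and a bond order of 1.71 for C7-C4.

What charge do the departing hydrogens carry? The calculation places 0.13 e on H6 at the reactant end of the path and 0.02 e on H6 at the transition state. The partner atom has 0.13 e on H5 at the reactant end of the path and 0.03 e on H5 at the transition state.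

That leaves the energy, and the last question is how high the climb is. Unless something else is named, an energy here is an electronic energy at ωB97M-V/def2-TZVP on geometries from B3LYP-D3(BJ)/def2-SVP in the gas phase, and a barrier is counted from the reactant at its lowest located minimum. The step as a whole has a reaction energy in electronic energy between the separate, relaxed molecules of the two sides at ωB97M-V/def2-TZVP//B3LYP-D3(BJ)/def2-SVP in the gas phase that comes to -0.7 kcal/mol. The climb to the saddle point comes out as a barrier of 51.4 kcal/mol in electronic energy above the reactant at its lowest located minimum at ωB97M-V/def2-TZVP//B3LYP-D3(BJ)/def2-SVP in the gas phase. The blind forecast of 45.0 kcal/mol for the barrier in electronic energy above the reactant at its lowest located minimum at ωB97M-V/def2-TZVP//B3LYP-D3(BJ)/def2-SVP in the gas phase came out 6.4 kcal/mol too low.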